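Question: how high is the barrier for the rearrangement of `[CH2:4]=[CH:5][O:3][CH2:7]/[CH:2]=[CH:6]\Cl` to `C=C[C@@H](Cl)CC=O`, and what does that number depend on?

Read the groups off the drawing. C6 is an alkene carbon that bears the chlorine and is doubly bonded to C2. C2 is joined to the methylene C7, and C7 hangs on the ether oxygen O3. On the other side of O3 stands a vinyl group, C5 and its terminal methylene C4. In the product C6 is a saturated carbon with the chlorine still on it, and O3 belongs to an aldehyde. The bond C4-C6 forms and the bond O3-C7 breaks. C5-O3 rises to a double bond, and so C4-C5 drops to a single bond. C7-C2 rises to a double bond, and so C2-C6 drops to a single bond. At the transition state the reacting atoms form a ring of six atoms, in a boat shape.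

The forecaster reasoned that trading the ether linkage for a carbonyl group should release energy. It reasoned that the chlorine would give up its interaction with the alkene on moving to a saturated carbon, which should trim that release. For the barrier, the forecaster thought of an unsubstituted chair as its baseline. It expected an extra cost for the boat shape, and it expected the chlorine to retard bond formation at C6.

Now the convention: what follows is electronic energy at ωB97M-V/def2-TZVP on geometries from B3LYP-D3(BJ)/def2-SVP in the gas phase wherever nothing else is named, with each barrier counted from the reactant at its lowest located minimum. For the climb to the saddle point the calculation finds a barrier in electronic energy above the reactant at its lowest located minimum at ωB97M-V/def2-TZVP//B3LYP-D3(BJ)/def2-SVP in the gas phase that comes to 41.8 kcal/mol. On this height, the blind forecast of 33.0 kcal/mol for the barrier in electronic energy above the reactant at its lowest located minimum at ωB97M-V/def2-TZVP//B3LYP-D3(BJ)/def2-SVP in the gas phase lies 8.8 kcal/mol under the calculated value. The blind forecast of -16.0 kcal/mol for the reaction energy in electronic energy between the separate, relaxed molecules of the two sides at ωB97M-V/def2-TZVP//B3LYP-D3(BJ)/def2-SVP in the gas phase lies 0.1 kcal/mol over the calculated value and counts as a hit.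

Next comes the kind of energy. Zero-point energy is the vibrational energy that a molecule keeps even in its lowest vibrational state. With it included, going from electronic energy to electronic energy with zero-point energy at B3LYP-D3(BJ)/def2-SVP in the gas phase lowers the barrier, counted from the reactant at its lowest located minimum, by 2.0 kcal/mol. One kind further, going from electronic energy to enthalpy at B3LYP-D3(BJ)/def2-SVP in the gas phase lowers the barrier, counted from the reactant at its lowest located minimum, by 2.2 kcal/mol. The harmonic treatment yields a barrier in free energy (harmonic, 1 atm) above the reactant at its lowest located minimum at ωB97M-V/def2-TZVP//B3LYP-D3(BJ)/def2-SVP in the gas phase that comes to 40.4 kcal/mol. With the other treatment of the low modes the optimised structures give a barrier in free energy (low modes after Grimme, 1 atm) above the reactant at its lowest located minimum at ωB97M-V/def2-TZVP//B3LYP-D3(BJ)/def2-SVP in the gas phase that comes to 40.2 kcal/mol. At the other standard state the result is a barrier in free energy (low modes after Grimme, 1 M) above the reactant at its lowest located minimum at ωB97M-V/def2-TZVP//B3LYP-D3(BJ)/def2-SVP in the gas phase that comes to 40.2 kcal/mol.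

There remains the starting point of the count, where the path's own end supplies a barrier in electronic energy above the minimum at the reactant end of the path at ωB97M-V/def2-TZVP//B3LYP-D3(BJ)/def2-SVP in the gas phase that comes to 41.8 kcal/mol.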